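Problem. The bicyclic imine `[H]/N=C1\C[C@@]2(C)N[C@@H]12` opens to the nitrile `CC1(C)N[C@H]1C#N` in one step, written with labels as `C[C@]12N[C@H]1/[C:4](=[N:6]/[H])[CH2:7]2>>CC1([CH3:7])N[C@H]1[C:4]#[N:6]`. How high is the barrier, and what are the lengths of C7-C4, N6-H6 and C7-H6 at the transition state? For the convention of the answer, the level is ωB97X-D3/def2-TZVP in the gas phase and the energies are given in electronic energy, unless something else is named; a barrier is counted from the reactant as the data set optimised it. The data set of Grambow, Pattanaik and Green reports no path followed down from this saddle point; it checked that the motion of the imaginary mode fits the bonds that change; the energies at ωB97X-D3/def2-TZVP are the set's, and the bond orders, the charges and any energy named at B3LYP-D3(BJ)/def2-SVP are ours, on the set's geometries. The data set lists this step in the opposite direction: the side told here as the reactant is the one that it lists as the product, and the barrier told here is counted from the data set's own energies of the saddle point and of that side.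

Solution. The drawn structures fix the bookkeeping. In the reactant a four-membered carbon ring shares one edge with an aziridine. C4 is a member of the four-membered ring and carries the exocyclic imine nitrogen N6, which bears H6. C7 is the methylene group of the same ring, bonded to C4 on one side and to the methyl-bearing ring carbon on the other. In the product the aziridine is intact, C7 is a methyl group that holds the former H6, and C4 and N6 make up a cyano group on the aziridine carbon. Two bonds therefore break, C7-C4 and N6-H6, and one bond, C7-H6, forms. The atoms H6, N6, C4 and C7 make up a ring of four atoms at the transition state, so the hydrogen is handed from one end of the breaking carbon-carbon bond's neighbourhood to the other.

What would one estimate from the structures alone? The forecaster reasoned that a hydrogen transfer through four centres is an awkward arrangement and should be costly even when the product is very stable. It reasoned further that opening the small carbon ring should give back energy, and that the new triple bond of the cyano group should make the step release energy. The forecaster concluded that these two features should pull the barrier down from the worst case for such a topology. For the geometry, the forecaster pictured C7-C4 as stretched but not completely broken. It expected N6-H6 to be lengthened as well.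

The energies come next. The calculation gives a barrier of 84.2 kcal/mol in electronic energy at ωB97X-D3/def2-TZVP in the gas phase (above the reactant as the data set optimised it). On the barrier: the blind forecast of 42.0 kcal/mol for the barrier in electronic energy at ωB97X-D3/def2-TZVP in the gas phase (above the reactant as the data set optimised it) came out 42.2 kcal/mol too low. For the balance between the two sides the calculation gives a reaction energy in electronic energy at ωB97X-D3/def2-TZVP in the gas phase (between the two sides as the data set optimised them) that comes to -19.8 kcal/mol. The way back from the nitrile has a reverse barrier of 104.0 kcal/mol in electronic energy at ωB97X-D3/def2-TZVP in the gas phase (above the product as the data set optimised it).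

The geometry is the second question. The reactant has C7-C4 measuring 1.54 Å in the reactant as the data set optimised it and N6-H6 measuring 1.02 Å. At the saddle point the calculation gives lengths of 2.04 Å for C7-C4 and 1.30 Å for N6-H6 and 1.70 Å for C7-H6 at the transition state. On the carbon-carbon distance: the forecast of 2.10 Å for C7-C4 came out 0.06 Å too long, which counts as a hit. On the nitrogen-hydrogen distance: the forecast of 1.30 Å for N6-H6 came out exactly right, which counts as a hit. The methyl group of the product shows C7-H6 measuring 1.09 Å in the product as the data set optimised it.

How far has each bond changed at the saddle point? For what follows, bond orders are Wiberg bond orders in the IAO basis and charges are IAO charges, at B3LYP-D3(BJ)/def2-SVP on the data set's geometries. The calculation gives C7-C4 with a bond order of 0.32 at the transition state, N6-H6 with a bond order of 0.30 and C7-H6 with a bond order of 0.16. In shares of the whole change, C7-C4 has made 67% of its change in bond order, and N6-H6 has made 67% of its change in bond order. For the new bond, C7-H6 has made 16% of its change in bond order. On the carbon-carbon bond and the new bond: at the transition state, C7-C4 is further along than C7-H6. On the two bonds to hydrogen: at the transition state, N6-H6 is further along than C7-H6. The carbon-nitrogen multiple bond appears as C4-N6 with a bond order of 2.16 at the transition state. The charges describe where the electrons of the two breaking bonds are found. The reactant has C7 with a charge of -0.32 e in the reactant as the data set optimised it and H6 with a charge of 0.24 e. The saddle point has C7 with a charge of -0.53 e at the transition state and H6 with a charge of 0.37 e. As for the position of the saddle point, on average the three forming and breaking bonds stand at 50% of their change in bond order, and this is a central transition state.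

The answer: a barrier of 84.2 kcal/mol in electronic energy at ωB97X-D3/def2-TZVP in the gas phase (above the reactant as the data set optimised it); C7-C4 at 2.04 Å and N6-H6 at 1.30 Å and C7-H6 at 1.70 Å at the transition state.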